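`C[CH2:5][N:3]=[O:4].N/[N:2]=[CH:8]\N`

Two bonds have to be made and one broken: C5-C8 and N3-N2 form, and C5-N3 breaks, in the reaction `C[CH2:5][N:3]=[O:4].N/[N:2]=[CH:8]\N>>C[CH2:5][C@H:8](N)[N:2](N)[N:3]=[O:4]`. Read from the left, the partners are `C[CH2:5][N:3]=[O:4]`, in which an ethyl group stands on N3 of a nitroso group, and `N/[CH:8]=[N:2]\N`, in which C8 carries an amino group and a hydrogen, N2 carries an amino group, and C8 and N2 are joined by a double bond. In the drawn product `C[CH2:5][C@H:8](N)[N:2](N)[N:3]=[O:4]` the ethyl group stands on C8 and the nitroso group on N2. C5 has exchanged N3 for C8 as its partner, and N3 has acquired N2 while keeping O4. C8-N2 drops to a single bond, and C8 becomes a stereocentre, drawn with one configuration. N3-O4 is drawn as a double bond on both sides of the arrow.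

The bonds C5-N3, N3-N2, C8-N2 and C5-C8 run round four atoms: C5, N3, N2 and C8. At the transition state these four atoms form a ring; N3-O4, a bond that changes, lies outside it. The structures leave open the height of that transition state and its place on the path, and only the calculation can speak to these.

Two conventions are needed from here on. Barriers are counted from the complex of the two partners; unless something else is named they are given in electronic energy, in the gas phase, at B3LYP-D3(BJ)/def2-SVP. For the changing bonds, by bond order is meant the Wiberg bond order in the IAO basis.

The path can now be followed from the reactant end. The atoms to watch are C5, C8, N3 and N2. At 24% of the stretch of the path in which the bonds change the electronic energy at B3LYP-D3(BJ)/def2-SVP in the gas phase is 34.2 kcal/mol above the complex of the two partners, with C5-C8 at 2.66 Å (bond order 0.03), N3-N2 at 2.04 Å (0.26), C5-N3 at 1.93 Å (0.73).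

Where does the transition state lie? The transition state comes at 52% of the stretch of the path in which the bonds change, and judged by how far the bond changes have come, the transition state is central.

How do C5-C8, N3-N2 and C5-N3 stand there? At 52% of the stretch of the path in which the bonds change the electronic energy at B3LYP-D3(BJ)/def2-SVP in the gas phase is 51.2 kcal/mol above the complex of the two partners, with C5-C8 at 2.24 Å (bond order 0.35), N3-N2 at 1.77 Å (0.60), C5-N3 at 2.23 Å (0.35).

How high is the barrier? The climb comes out as a barrier of 51.2 kcal/mol in electronic energy above the complex of the two partners at B3LYP-D3(BJ)/def2-SVP in the gas phase. The second figure for this saddle point is a barrier of 60.6 kcal/mol in electronic energy above the complex of the two partners at ωB97M-V/def2-TZVP//B3LYP-D3(BJ)/def2-SVP in the gas phase.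

Along the path the bonds change in one stage. The bond to look at next is C5-N3, beside C5-C8 and N3-N2. At 99% of the stretch of the path in which the bonds change the electronic energy at B3LYP-D3(BJ)/def2-SVP in the gas phase is 4.8 kcal/mol above the complex of the two partners, with C5-C8 at 1.56 Å (bond order 0.98), N3-N2 at 1.42 Å (1.11), C5-N3 at 2.72 Å (0.01). At 99% of that stretch the path is not yet at its end: the energy there lies 18.3 kcal/mol above the minimum at the product end of the path. The calculation finds a reaction energy of -13.5 kcal/mol in electronic energy between the minima at the two ends of the path at B3LYP-D3(BJ)/def2-SVP in the gas phase.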